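The forecaster saw the drawn structures and was told which bonds change, and that was all: it had no number from the calculation, no length, no charge and no energy. Here is the step as drawn, with labels on the reacting atoms: `CC[N:8]=[N+:3]=[N-:7].C[C:4](C1CCC1)=[CH2:2]>>CC[N:8]1[N:3]=[N:7][C@@:4](C)(C2CCC2)[CH2:2]1`. As drawn, from left to right, this step is a 1,3-dipolar cycloaddition of an azide to an alkene. Partner A is `CC[N:8]=[N+:3]=[N-:7]`, which bears N3, N7 and N8, and partner B is `[CH2:2]=[C:4](C)C1CCC1`, which bears C2 and C4.

Start with the scheme. N8 carries the ethyl group, N3 is the middle nitrogen of the chain, and N7 is its free end. On the alkene, C2 is the unsubstituted methylene end, and C4 carries a methyl group and a cyclobutyl ring. Two new bonds form, N8-C2 and N7-C4, and a five-membered ring closes. N8-N3 and C2-C4 each drop to a single bond, and the product keeps a double bond between N3 and N7. C4 ends up as a ring carbon with no hydrogen on it.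

From there the forecaster reasoned about the shape of the saddle point. It thought the methyl and cyclobutyl groups on C4 would get in the way of N7, so that N7-C4 should lag. It expected the open methylene end C2 to take up N8 sooner, since a simple alkyl azide and an alkene with alkyl groups should pair that way. The N8-C2 distance should then be the shorter of the two. Both distances should still sit clear of the product bonds, and the forecaster judged the saddle point to be central, roughly midway along the path.

For the climb, the forecaster reasoned that an unactivated alkyl azide and a simple alkene should react slowly. It judged the alkene to be only mildly activated by its two alkyl groups, and it thought the azide would have no group to lower its acceptor orbital. Fusing two molecules into one ring should add an entropic penalty in free energy, and the groups on C4 should raise the barrier a little further.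

Turning to the calculation, the path has a single stage, and the saddle point carries a single imaginary frequency of 394i cm-1. Take the two new bonds one at a time, starting at the methylene end. The optimised structure has an N8-C2 distance of 2.15 Å at the transition state, against an N8-C2 distance of 1.46 Å at the product end of the path. The blind forecast of 2.15 Å for N8-C2 at the transition state is exactly the calculated value and counts as a hit. Then comes the other new bond, the one to the carbon that holds the methyl and cyclobutyl groups. Here the structure has an N7-C4 distance of 2.18 Å, against an N7-C4 distance of 1.50 Å at the product end of the path. The blind forecast of 2.35 Å for N7-C4 at the transition state is 0.17 Å longer than the calculated value.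

From here on, by bond order is meant the Wiberg bond order in the IAO basis, by charge the IAO charge, at B3LYP-D3(BJ)/def2-SVP. How far have the bonds come at this point? The bond order of N8-C2 at the transition state, 0.33, and that of N7-C4, 0.33, are about the same. The bonds inside the two partners carry a bond order of 1.43 for N8-N3 at the transition state, a bond order of 1.53 for C2-C4 and a bond order of 2.08 for N3-N7. On average the two forming bonds stand at 34% of their change in bond order. The blind forecast that the transition state would be central does not hold: the saddle point is early.

Then the orbitals: which pair of them lies closer? The calculation sets the HOMO of partner B at -6.6 eV at B3LYP-D3(BJ)/def2-SVP beside the LUMO of partner A at -0.7 eV at B3LYP-D3(BJ)/def2-SVP. The gap from the HOMO of partner B to the LUMO of partner A at B3LYP-D3(BJ)/def2-SVP, 5.9 eV, is smaller than the gap from the HOMO of partner A to the LUMO of partner B at B3LYP-D3(BJ)/def2-SVP, 7.5 eV. On the charge side, partner A has taken up 0.05 e of charge at the transition state, and partner B has given up 0.05 e of charge at the transition state. At the ethyl-bearing nitrogen the calculation has N8 with a charge of -0.29 e at the reactant end of the path, then N8 with a charge of -0.20 e at the transition state. The methylene end carries C2 with a charge of -0.32 e at the reactant end of the path, then C2 with a charge of -0.26 e at the transition state.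

What does the step cost? The setting, unless another is named: free energy (harmonic, 1 M), ωB97M-V/def2-TZVP//B3LYP-D3(BJ)/def2-SVP, the gas phase, with a barrier measured from the complex of the two partners. Getting the two partners into their saddle-point shapes comes first in the accounting. The electronic distortion energy of partner B at B3LYP-D3(BJ)/def2-SVP in the gas phase, 8.1 kcal/mol, is smaller than that of partner A, 21.7 kcal/mol. Against that stands an electronic interaction energy of -15.3 kcal/mol between the two distorted partners at the transition state at B3LYP-D3(BJ)/def2-SVP in the gas phase. Once the ring has closed, the calculation arrives at a reaction energy of -21.3 kcal/mol at ωB97M-V/def2-TZVP//B3LYP-D3(BJ)/def2-SVP in the gas phase, in free energy (harmonic, 1 M), between the minima at the two ends of the path.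

The barrier comes at the end. One figure for it is a 14.6 kcal/mol barrier at B3LYP-D3(BJ)/def2-SVP in the gas phase, in electronic energy, above the separated molecules. The figure to plan around is a 27.8 kcal/mol barrier at ωB97M-V/def2-TZVP//B3LYP-D3(BJ)/def2-SVP in the gas phase, in free energy (harmonic, 1 M), above the complex of the two partners. The blind forecast of 28.0 kcal/mol for the barrier in free energy (harmonic, 1 M) above the complex of the two partners at ωB97M-V/def2-TZVP//B3LYP-D3(BJ)/def2-SVP in the gas phase lies 0.2 kcal/mol over the calculated value and counts as a hit.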